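`COc1cc(C(C)C)c([C:1](CSc2ccncc2)=[O:4])cc1C.[IrH+:3]<-1<-2<-3<-4<-5(<-[c]6(C)[c]4([c]3(C)[c]1([c-]62C)C)C)[N:7](CC[NH2:6]5)S(=O)(C)=O`

Both sides of the step keep the pyridine ring on sulfur, the aromatic ring with its methoxy, isopropyl and methyl groups, the sulfonyl group on N7, and the carbon ring ligand on Ir3. The sulfur atom and the pyridine nitrogen stay off the metal in both drawings. The step is drawn here: `COc1cc(C(C)C)c([C:1](CSc2ccncc2)=[O:4])cc1C.[IrH+:3]<-1<-2<-3<-4<-5(<-[c]6(C)[c]4([c]3(C)[c]1([c-]62C)C)C)[N:7](CC[NH2:6]5)S(=O)(C)=O>>COc1cc(C(C)C)c([C@@H:1](CSc2ccncc2)[OH:4])cc1C.[Ir+:3]<-1<-2<-3<-45([N:7](CC[NH:6]5)S(=O)(=O)C)<-[c]5([c]4(C)[c]1([c]3(C)[c-]52C)C)C`. In kind, the step is a transfer of two hydrogens, one from iridium and one from nitrogen, to a carbonyl group. The substrate is a ketone, in which C1 bears O4, the aromatic ring and a methylene group leading to sulfur. In the starting complex Ir3 carries pentamethylcyclopentadienyl and a mesylated ethylenediamine. Within that diamine, N7 carries the sulfonyl group and N6 carries H6, while H3 sits on the metal itself. Behind both energies and geometries stands OrbMol v2, a neural network potential. Arrows mark atoms through which ligands lend electrons to the metal, and neighbouring carbons with arrows are held side-on as one unit. The charges drawn on the metal and on its ring cancel, and the complex is neutral. In the drawing C1-H3 and O4-H6 form while Ir3-H3 and N6-H6 break. The product is a secondary alcohol with C1 drawn as a stereocentre, and Ir3 keeps N6 and N7 as ligand atoms.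

The drawing leaves several matters open. How do the partners lie on either side of the step? At the start and at the end the two drawn molecules make up one complex. Which way round does the ketone meet the metal? The aromatic ring on C1 faces the ring ligand of Ir3, and the opposite arrangement was not computed. How far has each hydrogen travelled at the transition state? The hydride still bridges metal and carbon at the transition state, nearer to carbon, while the proton is on the move.

The shape comes next, read through the reactant form, the transition state and the product form in turn. In the reactant form Ir3-H3 is 1.58 Å, at the transition state 1.91 Å, and C1-H3 passes from 1.22 Å at the saddle to 1.09 Å in the product form. N6-H6 is 1.02 Å in the reactant form and 1.18 Å in the transition state, and O4-H6 is 0.97 Å in the product form. No length is given for O4-H6 at the saddle point, where the method is less sure. At the transition state the angle Ir3-H3-C1 comes to 145°. O4-C1 stands at 1.33 Å at the transition state, against 1.22 Å in the reactant form and 1.41 Å in the product form. Within the chelate, Ir3-N6 moves from 2.15 Å through 2.09 Å at the saddle point to 1.93 Å, and in the reactant form Ir3-N7 is 2.14 Å, at the transition state 2.09 Å, in the product form 2.06 Å.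

OrbMol v2 aims to copy ωB97M-V/def2-TZVPD; a small network taught at this level on like steps corrected its electronic energies. Zero-point energy is not part of the electronic energies, and a hydrogen moves in this step. Barriers count from the starting form, as gas-phase electronic energy. The step carries a 20.2 kcal/mol barrier. The start is one located arrangement of the partners, in one conformer, which need not be the lowest. The step ends 3.4 kcal/mol below its start, and the profile gives 23.6 kcal/mol for the reverse step.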